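The opening thought on seeing `Fc1cccc(/[CH:2]=[CH:6]\[O:3][CH2:4][C:7]#[CH:1])c1>>Fc1cccc([C@H:2]([CH:1]=[C:7]=[CH2:4])[CH:6]=[O:3])c1` goes to the chain of six atoms that runs from C1 through C7, C4, O3 and C6 to C2. As drawn, from left to right, this step is a propargyl Claisen-type [3,3]-sigmatropic rearrangement to an allene. As drawn, C2-C1 forms and O3-C4 breaks. C6-O3 rises to a double bond, C2-C6 drops to a single bond, C4-C7 rises to a double bond and C7-C1 drops from a triple to a double bond. The alkyne end becomes an allene and the enol ether end an aldehyde. The aryl ring with its meta fluorine stands on C2, and C2 is tetrahedral in the product.

The forecaster reasoned that the aryl ring would lose its conjugation with the enol ether double bond along the path. That loss should push the barrier above that of a bare vinyl propargyl ether. The forecaster judged the meta fluorine too remote to matter. The forecaster thought that converting an alkyne into an allene would be less favorable than the allyl-to-allyl shift of the ordinary variant, which would raise the barrier again. The forecaster expected the strong carbonyl bond to act as the driving force against these costs. The cis arrangement of the enol ether should let the ring close with ease. From this balance the forecaster inferred a value for the free-energy barrier. Both partial bonds should be long at the transition state. The forecaster expected the carbon-oxygen bond to run somewhat in front of the forming bond, and it guessed a length for each. With the allene only partly developed, the transition state would sit centrally between reactant and product.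

Now the energies: unless something else is named, an energy here is a free energy (harmonic, 1 M) at ωB97M-V/def2-TZVP on geometries from B3LYP-D3(BJ)/def2-SVP in the gas phase, and a barrier is counted from the minimum at the reactant end of the path. For the climb to the transition state the calculation gives a 33.0 kcal/mol barrier in free energy (harmonic, 1 M) above the minimum at the reactant end of the path at ωB97M-V/def2-TZVP//B3LYP-D3(BJ)/def2-SVP in the gas phase. The blind forecast of 30.0 kcal/mol for the barrier in free energy (harmonic, 1 M) above the minimum at the reactant end of the path at ωB97M-V/def2-TZVP//B3LYP-D3(BJ)/def2-SVP in the gas phase came out 3.0 kcal/mol too low. The energy balance of the step is a reaction energy of -19.7 kcal/mol in free energy (harmonic, 1 M) between the minima at the two ends of the path at ωB97M-V/def2-TZVP//B3LYP-D3(BJ)/def2-SVP in the gas phase.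

Geometry is the next question. For the new carbon-carbon bond, the path closes with C2-C1 measuring 1.52 Å at the product end of the path, and the optimised saddle point has C2-C1 measuring 2.36 Å at the transition state. The forecast of 2.25 Å for C2-C1 came out 0.11 Å too short, which counts as a hit. The breaking carbon-oxygen bond appears with O3-C4 measuring 1.42 Å at the reactant end of the path, and the saddle point has O3-C4 measuring 1.92 Å at the transition state. The forecast of 1.95 Å for O3-C4 came out 0.03 Å too long, which counts as a hit.

For what follows, by bond order is meant the Wiberg bond order in the IAO basis, by charge the IAO charge, at B3LYP-D3(BJ)/def2-SVP. The two bonds that form and break carry a C2-C1 bond order of 0.25 at the transition state and an O3-C4 bond order of 0.43. The enol ether end of the chain shows a C6-O3 bond order of 1.40 and a C2-C6 bond order of 1.44. The alkyne end shows a C4-C7 bond order of 1.39 and a C7-C1 bond order of 2.48. At O3 the path starts with a charge of -0.32 e on O3 at the reactant end of the path and reaches a charge of -0.41 e on O3 at the transition state. At C4 the sequence is a charge of -0.05 e on C4 at the reactant end of the path, then a charge of -0.14 e on C4 at the transition state.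

Next comes the course of the path. The path runs in one stage. Along the path O3-C4 changes before C2-C1. At the transition state, O3-C4 is further along than C2-C1. C2-C1 stands at 26% of its change in bond order at the transition state, and O3-C4 stands at 54% of its change in bond order. On average the two forming and breaking bonds stand at 40% of their change in bond order. The blind forecast that the transition state would be central does not hold: the transition state is early.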